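Take the two structures as drawn, and start with the alkyne, `COB(OC)[C:8]#[CH:7]`. Its triple bond joins C8 and C7. C8 carries a boron atom, and that boron carries two methoxy groups, while C7 carries one hydrogen. So you can see at once that the two ends of the triple bond are different.

Now the other molecule, `[N-:2]=[N+:4]=[O:6]`. You have a chain of three atoms in a row. N2 stands at one end with a negative formal charge, N4 stands in the middle with a positive formal charge, and O6 stands at the other end. Double bonds are drawn on both sides of N4.

Put the two side by side and you have the step as drawn: `[N-:2]=[N+:4]=[O:6].COB(OC)[C:8]#[CH:7]>>COB(OC)[c:8]1[o:6][n:4][n:2][cH:7]1`.

The step drawn here, read from left to right, is a 1,3-dipolar cycloaddition of nitrous oxide to an alkyne.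

Now read the labels across the arrow. O6 ends up bonded to C8, the carbon with the boron, and N2 ends up bonded to C7, the carbon with the hydrogen. So two bonds form, O6-C8 and N2-C7. The product, `COB(OC)[c:8]1[cH:7][n:2][n:4][o:6]1`, holds a five-membered ring made of C8, O6, N4, N2 and C7. The boron keeps its two methoxy groups and stays on C8, next to O6 in the ring, and the hydrogen stays on C7, next to N2.

The drawing gives you the bonds, but it gives you no energies and no distances. Those come from the calculation. The level is B3LYP-D3(BJ)/def2-SVP in the gas phase, the energies are given in electronic energy and a barrier is counted from the complex of the two partners, unless something else is named. By bond order is meant the Wiberg bond order in the IAO basis.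

Walk along the path with me, and keep your eye on two distances, O6-C8 and N2-C7. Once 2% of the stretch of the path in which the bonds change lies behind, the electronic energy at B3LYP-D3(BJ)/def2-SVP in the gas phase has come to 15.2 kcal/mol above the complex of the two partners; O6-C8 measures 2.50 Å (bond order 0.05), N2-C7 measures 2.32 Å (0.09).

Where does the transition state lie? The transition state comes at 33% of the stretch of the path in which the bonds change.

Is that early or late? Early or late is judged here by the bond orders: on average the two forming bonds have come 28% of their way at the transition state (early under 40%, late over 60%), which makes it early; the place on the way, in per cent of the stretch, is a second measure.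

And how high is it? The calculation finds a barrier of 25.9 kcal/mol at B3LYP-D3(BJ)/def2-SVP in the gas phase, in electronic energy, above the complex of the two partners. Beside it stands a barrier of 31.0 kcal/mol at ωB97M-V/def2-TZVP//B3LYP-D3(BJ)/def2-SVP in the gas phase, in electronic energy, above the complex of the two partners.

Now ask about the two new bonds. Do they change together or one after the other? Along the path N2-C7 changes before O6-C8.

Where on the path does each reach its midpoint? N2-C7 has made half of its change by 43% of the stretch of the path in which the bonds change, and O6-C8 has made half of its change by 62% of that stretch. Along the path the bonds change in one stage.

Now return to O6-C8 and N2-C7. Once 74% of the stretch of the path in which the bonds change lies behind, the electronic energy at B3LYP-D3(BJ)/def2-SVP in the gas phase has come to 0.1 kcal/mol below the complex of the two partners; O6-C8 measures 1.82 Å (bond order 0.74), N2-C7 measures 1.46 Å (1.07).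

From the point at 74% of that stretch the energy has 37.4 kcal/mol yet to fall to the minimum at the product end of the path. For the step as drawn, the calculation arrives at a reaction energy of -37.5 kcal/mol at B3LYP-D3(BJ)/def2-SVP in the gas phase, in electronic energy, between the minima at the two ends of the path.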